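At the saddle point the reacting atoms form a ring of six atoms, and every bond that changes lies in it or on its edge. The step is `O=[CH:8][CH:5](C[C:1](O)=[O:6])[OH:3]>>O=[CH:8][C:1](O)(C[CH:5]=[O:3])[OH:6]`. The reactant `O=[CH:8][CH:5](C[C:1](O)=[O:6])[OH:3]` carries a formyl group, with carbon C8, on the carbinol carbon C5. The hydroxyl oxygen O3 on C5 holds the hydrogen H3. One methylene group away stands the carboxylic acid carbon C1 with its carbonyl oxygen O6.

Reading across to the product `O=[CH:8][C:1](O)(C[CH:5]=[O:3])[OH:6]` tells what has to happen. The formyl group leaves its carbon: C8-C5 breaks. It arrives at the acid carbon: C1-C8 forms. The hydrogen changes its oxygen in the same step: O3-H3 breaks and O6-H3 forms. Two bonds form and two break. The carbon that gave up the formyl group is left as an aldehyde: C5-O3 rises to a double bond. The acid carbon takes up a fourth substituent: C1-O6 drops to a single bond. C1 ends with two hydroxyl groups, the formyl group and the methylene group.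

The saddle point and the minima on both sides of it were optimised at B3LYP-D3(BJ)/def2-SVP in the gas phase; every other level named below is a single point on those geometries. Two questions are open. How high is the barrier of this formyl shift? And by how much does that number differ once another level evaluates the same structures?

As a convention, energies are given in electronic energy at B3LYP-D3(BJ)/def2-SVP in the gas phase, unless something else is named, and a barrier is counted from the minimum at the reactant end of the path.

The shifts come before the barriers, and the start is the level that keeps the basis set. Going from B3LYP-D3(BJ)/def2-SVP to B3LYP/def2-SVP//B3LYP-D3(BJ)/def2-SVP, in electronic energy in the gas phase, moves the barrier, counted from the minimum at the reactant end of the path, by 1.0 kcal/mol, which counts as about the same. Next is a level with another functional and another basis set. Going from B3LYP-D3(BJ)/def2-SVP to M06-2X/def2-TZVP//B3LYP-D3(BJ)/def2-SVP, in electronic energy in the gas phase, raises the barrier, counted from the minimum at the reactant end of the path, by 4.9 kcal/mol. For the remaining level, going from B3LYP-D3(BJ)/def2-SVP to ωB97M-V/def2-TZVP//B3LYP-D3(BJ)/def2-SVP, in electronic energy in the gas phase, raises the barrier, counted from the minimum at the reactant end of the path, by 5.3 kcal/mol.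

In that order of levels, the barrier in electronic energy above the minimum at the reactant end of the path in the gas phase, always with the saddle point and the minima on both sides as optimised at B3LYP-D3(BJ)/def2-SVP, comes to 69.2 kcal/mol at B3LYP-D3(BJ)/def2-SVP, 70.2 kcal/mol at B3LYP/def2-SVP, 74.1 kcal/mol at M06-2X/def2-TZVP and 74.5 kcal/mol at ωB97M-V/def2-TZVP.

What does the step cost between its two ends? The optimised minima yield a reaction energy in electronic energy between the minima at the two ends of the path at B3LYP-D3(BJ)/def2-SVP in the gas phase that comes to 19.7 kcal/mol. The single points on them yield a reaction energy in electronic energy between the minima at the two ends of the path at B3LYP/def2-SVP//B3LYP-D3(BJ)/def2-SVP in the gas phase that comes to 20.1 kcal/mol. Then comes a reaction energy in electronic energy between the minima at the two ends of the path at M06-2X/def2-TZVP//B3LYP-D3(BJ)/def2-SVP in the gas phase that comes to 19.6 kcal/mol. The series closes with a reaction energy in electronic energy between the minima at the two ends of the path at ωB97M-V/def2-TZVP//B3LYP-D3(BJ)/def2-SVP in the gas phase that comes to 19.5 kcal/mol.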